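`C=C/[CH:9]=[CH:7]\[CH:1]=[CH:2]/[CH2:5]c1ccccc1Cl>>C=C[CH2:9]/[CH:7]=[CH:1]\[CH:2]=[CH:5]\c1ccccc1Cl`

`C=C/[CH:9]=[CH:7]\[CH:1]=[CH:2]/[CH2:5]c1ccc(F)cc1>>C=C[CH2:9]/[CH:7]=[CH:1]\[CH:2]=[CH:5]\c1ccc(F)cc1`

Taken from left to right as drawn, the one reaction is a [1,5]-sigmatropic hydrogen shift and so is the other.

The single change between the two structures is the group on C5: the 2-chlorophenyl member carries a 2-chlorophenyl group there, the 4-fluorophenyl member a 4-fluorophenyl group. On the left-hand side of each reaction stands an open chain of seven carbon atoms whose saturated end, C5, bears H5, a second hydrogen and the ring, while double bonds join C9 to C7 and C1 to C2. On the right-hand side stands an isomer with the same chain, in which C9 is the saturated carbon, bearing the former H5, and C5 is a doubly bonded carbon. In both members, H5-C9 forms and H5-C5 breaks. C5-C2 rises to a double bond. C1-C7 rises to a double bond. C2-C1 drops to a single bond. C7-C9 drops to a single bond. The changed group stands on C5 on both sides, directly on an atom whose bonds change. Within it, the chlorine stands on the ring carbon next to the one bonded to C5, and the fluorine on the ring carbon opposite the one bonded to C5. Neither halogen stands on an atom whose bonds change, nor next to one.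

Two reaction energies within 1.0 kcal/mol of each other are too close to call; otherwise the more negative one is named as the lower; either member's reaction energy is a difference between the reactant and the product, each at its lowest located minimum: right-hand side less left-hand side; neither the kind of energy nor the level changes: each number is an electronic reaction energy at B3LYP-D3(BJ)/def2-SVP; the four numbers rest on the structures optimised in the gas phase. For the reaction energy in the gas phase the calculation returns 2.2 kcal/mol for the 2-chlorophenyl member and 0.8 kcal/mol for the 4-fluorophenyl member; the difference comes to 1.4 kcal/mol, and the lower value belongs to the 4-fluorophenyl member. In a conductor-like polarizable continuum model of acetonitrile the 2-chlorophenyl member shows a reaction energy of 2.5 kcal/mol, the 4-fluorophenyl member one of 0.8 kcal/mol; the two differ by 1.7 kcal/mol, with the 4-fluorophenyl member the lower. The difference, the 4-fluorophenyl member's reaction energy less the 2-chlorophenyl member's, is itself a reaction energy: that of a formal exchange, the 4-fluorophenyl member's reaction run forwards and the 2-chlorophenyl member's run backwards. As the medium changes, the 2-chlorophenyl member's reaction energy shifts by +0.3 kcal/mol, the 4-fluorophenyl member's by 0.0 kcal/mol; with its sign, the difference is -1.4 kcal/mol before and -1.7 kcal/mol after the change, 0.3 kcal/mol apart. For 146 pairs from 105 reactions of the class, one reaction energy shifts by 0.4 kcal/mol and a pair's difference by 0.3 kcal/mol (median sizes); in eight pairs out of ten the difference changes by 0.7 kcal/mol at most; ranking is possible in the gas phase for 81 pairs: in the conductor-like model of acetonitrile the ranking comes out the same in 62, opposite in none, too close to call in 19; this pair was itself counted. Given a further pair from this class, take the difference as it stands in the gas phase and use that value in the conductor-like model of acetonitrile: eight pairs out of ten stay within 0.7 kcal/mol; the ranking is kept in 62 of 81 ranked pairs; one reaction energy alone shifts by 0.4 kcal/mol in the median, more than the 0.3 kcal/mol of a difference but short of double; the counts compare one setting with the other and give no verdict on the continuum model. Held against that rule, this pair's difference changes by 0.3 kcal/mol, within the rule's 0.7 kcal/mol; the 4-fluorophenyl member stays the lower member, in the gas phase and in the conductor-like model of acetonitrile.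

How often such an estimate holds was counted on some computed cases of the class; for further cases it may hold less often.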